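The question is how high the barrier of `C/[C:2](c1ccc([N+](=O)[O-])cc1)=[S+:5]\[O-:4].FC(F)(F)[C:9]#[C:1]C(F)(F)F>>C[C@:2]1(c2ccc([N+](=O)[O-])cc2)[S:5][O:4][C:1](C(F)(F)F)=[C:9]1C(F)(F)F` stands, how long the forming bonds are at the transition state and where on the path that state lies. The forecaster could see the structures, the bonds that change, the level and the medium, and it could see no number of the calculation.

As drawn, from left to right, this step is a 1,3-dipolar cycloaddition of a sulfine (a thiocarbonyl oxide) to an alkyne. Partner A is `C/[C:2](=[S+:5]\[O-:4])c1ccc([N+](=O)[O-])cc1`, which bears C2, O4 and S5, and partner B is `FC(F)(F)[C:9]#[C:1]C(F)(F)F`, which bears C1 and C9. In partner A, C2 carries a methyl group and a nitrophenyl group and is double-bonded to S5, and S5 carries O4. In partner B, C9 and C1 are joined by a triple bond, and each carries a trifluoromethyl group. Two bonds form, C2-C9 and O4-C1, and the drawn product has a ring of five atoms: C2, S5, O4, C1 and C9. C2-S5 drops to a single bond and C9-C1 drops to a double bond.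

The forecaster reasoned that C2 was the softer end of the dipole and, probably mistakenly, that it was the more nucleophilic end, which in such a sulfine is normally the oxygen. From that premise it argued that C2 should engage the electron-poor alkyne first. C2-C9 should then be the shorter of the two distances at the transition state. On the same premise, the oxygen end was expected to be harder and less willing to bond, so O4-C1 should be the longer distance. The forecaster judged that the nitro group would dull the nucleophilicity of C2 and raise the barrier. It reasoned that the union of two molecules would carry an entropic cost. It expected an electronic mismatch between two electron-poor partners to add to that cost. The reaction should run downhill, so the transition state should not be late. The forecaster pictured one bond advanced and the other only beginning, and it concluded that the transition state would be central.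

For the answer, energies are given in free energy (low modes after Grimme, 1 M) at ωB97M-V/def2-TZVP//B3LYP-D3(BJ)/def2-SVP in the gas phase, unless something else is named, and a barrier is counted from the separated molecules. The path runs in one stage. Across the step as a whole the calculation arrives at a -37.2 kcal/mol reaction energy in free energy (low modes after Grimme, 1 M) between the separate, relaxed molecules of the two sides at ωB97M-V/def2-TZVP//B3LYP-D3(BJ)/def2-SVP in the gas phase. The electronic energy of the saddle point can be split over the two partners and their contact: the 11.1 kcal/mol of electronic energy to distort partner A, the 13.3 kcal/mol of electronic energy to distort partner B and the electronic interaction energy of -19.8 kcal/mol between them add up to the barrier of 4.6 kcal/mol in electronic energy above the separated molecules at B3LYP-D3(BJ)/def2-SVP in the gas phase. For the quantity asked about, the computed height is a 28.2 kcal/mol barrier in free energy (low modes after Grimme, 1 M) above the separated molecules at ωB97M-V/def2-TZVP//B3LYP-D3(BJ)/def2-SVP in the gas phase. The blind forecast of 26.0 kcal/mol for the barrier in free energy (low modes after Grimme, 1 M) above the separated molecules at ωB97M-V/def2-TZVP//B3LYP-D3(BJ)/def2-SVP in the gas phase came out 2.2 kcal/mol too low.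

Next come the forming bonds. The path finishes with C2-C9 at 1.53 Å at the product end of the path, and the saddle point has C2-C9 at 2.42 Å at the transition state. The forecast of 2.15 Å for C2-C9 came out 0.27 Å too short. For the bond to oxygen, the product end of the path has O4-C1 at 1.34 Å at the product end of the path, and the optimised structure has O4-C1 at 1.98 Å at the transition state. The forecast of 2.45 Å for O4-C1 came out 0.47 Å too long.

The last part of the question concerns the place of the saddle point on the path. Here the bond orders are of Wiberg's kind, in the IAO basis and the charges are IAO charges, at B3LYP-D3(BJ)/def2-SVP. Across the contact between the partners, partner A has given up 0.13 e of charge at the transition state, and partner B has taken up 0.13 e of charge at the transition state. In the saddle structure the calculation finds C2-C9 with a bond order of 0.24 at the transition state and O4-C1 with a bond order of 0.36. The three other bonds on the list carry C2-S5 with a bond order of 1.31, C9-C1 with a bond order of 2.40 and S5-O4 with a bond order of 1.12. C2-C9 has covered 24% of the way to its product bond order, and O4-C1 has covered 32% of the way to its product bond order. On average the two forming bonds stand at 28% of their change in bond order, beside a synchronicity of 0.86 at the transition state. The blind forecast that the transition state would be central does not hold: the saddle point is early.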